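`CC/[C:8](C)=[S+:9]/[O-:5].N#C[C:4]#[C:1]C#N>>CC[C@@:8]1(C)[S:9][O:5][C:1](C#N)=[C:4]1C#N`

`C/[C:8](CC#N)=[S+:9]\[O-:5].N#C[C:4]#[C:1]C#N>>C[C@:8]1(CC#N)[S:9][O:5][C:1](C#N)=[C:4]1C#N`

As drawn, from left to right, either reaction is a 1,3-dipolar cycloaddition of a sulfine (a thiocarbonyl oxide) to an alkyne.

One group is swapped: the ethyl member has an ethyl group on C8, and the cyanomethyl member has a cyanomethyl group in that position. Each of these groups joins C8 through a methylene carbon, and that methylene carries a methyl group in the ethyl member and a cyano group in the cyanomethyl member. So the changed group sits directly on a reacting atom, one that gains a bond. The rest of the sulfine is common to both: C8 also bears a methyl group and is double-bonded to S9, and S9 is bonded to O5, with the formal plus charge on S9 and the formal minus charge on O5. The partner is the same alkyne in both, with C4 triple-bonded to C1 and one cyano group on each of those carbons. In both reactions, C8-C4 and O5-C1 form. C8-S9 drops to a single bond, C4-C1 drops to a double bond, and no bond is drawn as breaking. Each product is a neutral ring of five atoms, running C8, S9, O5, C1, C4, with a cyano group on C1 and another on C4. C8 is now a stereocentre carrying the methyl group and the varied group.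

No lower barrier is named where the two lie within 1.0 kcal/mol; the level B3LYP-D3(BJ)/def2-SVP and the gas phase apply to every barrier here; the geometries come from B3LYP-D3(BJ)/def2-SVP for both kinds of energy, the harmonic frequencies from the same level; either member's barrier starts from the separated molecules; for the free energies every molecule counts as an ideal gas at 1 atm and 298.15 K; the free energy, unlike the electronic energy, counts that two separate molecules give up free motion to reach one saddle point.

The ethyl member comes to a barrier of 6.9 kcal/mol in electronic energy, the cyanomethyl member to one of 10.3 kcal/mol; between the two lies a gap of 3.4 kcal/mol, the ethyl member being the lower.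

The barriers in free energy are 18.8 kcal/mol for the ethyl member and 22.4 kcal/mol for the cyanomethyl member: the ethyl member has the lower barrier, by 3.6 kcal/mol.

Between electronic energy and free energy the two barriers move by +11.9 kcal/mol (the ethyl member) and +12.1 kcal/mol (the cyanomethyl member): the gap (the cyanomethyl member's barrier less the ethyl member's) goes from +3.4 kcal/mol to +3.6 kcal/mol and so moves by 0.2 kcal/mol.

Over 562 counted pairs, made of 457 reactions of this class, barriers move by 13.5 kcal/mol in the median, gaps by 0.4 kcal/mol, each taken without its sign; in eight of ten pairs the gap moves by 0.7 kcal/mol at most; of the 276 pairs whose gap is called in electronic energy, the order in free energy is the same in 221, the reverse in none and too close to call in 55; this pair is one of those counted.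

Should a further pair of this class come up, what the gap is in electronic energy serves as the estimate in free energy, and eight of ten stay within 0.7 kcal/mol of that; a single barrier is another matter: its median move, 13.5 kcal/mol, is at least twice the gap's, 0.4 kcal/mol; what is counted is what the change of the kind of energy does to a pair's gap, not the error of the harmonic treatment.

Here the gap moves by 0.2 kcal/mol, which is within the allowance of 0.7 kcal/mol; and the order stands: the lower barrier is the ethyl member's in electronic energy and in free energy.

How often such an estimate holds was counted on some computed cases of the class; for further cases it may hold less often.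

A basis as small as def2-SVP describes oxidised sulfur poorly. B3LYP-D3(BJ)/def2-SVP puts the electronic barriers too low: on the same geometries ωB97M-V/def2-TZVP gives 16.2 kcal/mol for the ethyl member and 19.3 kcal/mol for the cyanomethyl member.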